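A: How high is the barrier for this ring to move?

B: Take the drawing first. `c12c(c(ccn2)N[C:6]([N:9]2[CH2:3][CH2:7][N:4]([CH2:5]C)[CH2:8][CH2:2]2)=[S:1])ccc(Cl)c1` The ring runs C8, C2, N9, C3, C7, N4 and back to C8. N9 carries C6, which holds S1 and an amino link to a quinoline bearing chlorine, and N4 carries an ethyl group through C5.

A: What does that ring do?

B: The motion is a piperazine ring passing out of its chair. C5 on N4 is axial in the starting chair. From the chair the ring moves to a twist-boat.

A: Where do the energies come from?

B: The neural network potential OrbMol v2 gave energies and geometries.

A: The forecaster began at N9, reasoning that its lone pair was delocalised into the thiocarbonyl, which held that centre almost planar. That left the chair somewhat flattened at that end, and it judged that less torsional strain had to be paid in leaving it than in cyclohexane. At the other end, it took the axial ethyl group on N4 to make the starting chair the less favourable one, with gauche and syn-axial contacts that a drift of C5 towards an isoclinal position would release. It thought the thiocarbonyl and its quinolinyl amino group would stay in line with N9, with S1 pressing on equatorial hydrogens at C2 or C3, and that twisting would relieve this a little while slightly hampering the overlap at the transition. It pictured the transition state as a half-chair-like form flattened near the carbon-carbon bonds, and it placed both the barrier and the twist-boat below what a carbocycle would cost.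

B: Now the calculation. The measure is gas-phase electronic energy, from the first minimum, except where stated. The result is a barrier of 4.4 kcal/mol in electronic energy. A single initial conformer underlies the barrier. On the barrier in electronic energy the forecaster gave 8.8 kcal/mol, which is 4.4 kcal/mol too high. The same step carries a free energy barrier of 5.0 kcal/mol at 298 K (low modes after Grimme).

A: And the end of the step?

B: The step ends 2.1 kcal/mol above its start in electronic energy. The forecast of 3.6 kcal/mol for the end minus the start in electronic energy was 1.5 kcal/mol too high. The free energy of the step at 298 K comes to 2.1 kcal/mol. The calculation adds 2.3 kcal/mol in electronic energy for the reverse step.

A: What does the ring's shape do along the way?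

B: The ring's puckering amplitude goes from 0.52 Å in the chair to 0.60 Å at the top of the barrier and to 0.74 Å in the twist-boat. The tilt about N9-C6, counted from flat, measures about 0° at the top of the barrier.

A: What stands behind those energies?

B: The potential imitates ωB97M-V/def2-TZVPD.

A: Which chair is the lower one?

B: Whether this chair is the lower of the two was not computed. The step stops short of the inverted chair, which was not computed.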